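How far can the median of a class stand in for one of its members? The question is taken up with a single ring contraction, and it begins with what the drawings show.

The reactant `C[c:9]1[nH][c:7](N)[cH:4][c:5]1O` is a five-membered ring of four carbons and one nitrogen. C9 bears a methyl group, C7 an amino group, C5 a hydroxyl group, and C4 a hydrogen; the ring nitrogen sits between C9 and C7. In the product `C[C:9]12N[C@@:7]1(N)[CH:4]=[C:5]2O` the two carbons that flank the nitrogen are joined directly. C7-C9 forms, so the nitrogen, C7 and C9 now make a three-membered ring, and C9, C7, C4 and C5 make a four-membered ring that has the new bond as one of its edges. In the product drawing C5-C4 is the one remaining double bond of the carbon skeleton, while C5-C9 and C7-C4 are drawn single. One new bond across the ring is thus the whole of the skeletal change, and the reacting atoms C7 and C9 at the saddle point close a ring of three atoms with the bridging nitrogen.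

To what set of reactions does this case belong, and over how many are its statistics counted? What makes these reactions one class: C7-C9 forms, and C5-C9 and C5-C4 and C7-C4 change their bond order; one reactant molecule; the RGD1 data set, computed anew at B3LYP-D3(BJ)/def2-SVP. Nothing else is shared by rule. The numbers of the class are counted over the 37 reactions of this class from the RGD1 data set that we have computed anew, each with a path of our own that joins its two ends.

Geometry comes ahead of energy. How close do the two carbons stand when the saddle point is reached? Across the class the calculations give a median C7-C9 length of 1.88 Å at the transition states of the class, framed by a 10th-percentile C7-C9 length of 1.85 Å and a 90th-percentile C7-C9 length of 1.94 Å. What does that spread say for the present molecule when its own entry is withheld? For the distance, the class card's estimate of 1.89 Å for C7-C9 at the transition state, made without this reaction, came out 0.04 Å too long. The optimised saddle point of this reaction has C7-C9 measuring 1.85 Å at the transition state. As to its position along the path, the transition state is early.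

The energies need a convention, stated once: energies are given in electronic energy at ωB97M-V/def2-TZVP//B3LYP-D3(BJ)/def2-SVP in the gas phase, unless something else is named, and a barrier is counted from the minimum at the reactant end of the path. The anchor for the class is a median barrier of the class of 84.2 kcal/mol in electronic energy above the minimum at the reactant end of the path. Toward the bottom of the distribution stands a 10th-percentile barrier of the class of 80.1 kcal/mol. For the energy between the two ends of the paths, the count over the set yields a median reaction energy of the class of 66.3 kcal/mol in electronic energy. A median describes a distribution, and it is not this reaction's barrier. What it is worth as a stand-in is put to the test by leaving the case out. For the barrier of the present reaction, the class card's estimate of 84.4 kcal/mol for the barrier in electronic energy above the minimum at the reactant end of the path at ωB97M-V/def2-TZVP//B3LYP-D3(BJ)/def2-SVP in the gas phase, made without this reaction, came out 3.3 kcal/mol too high. How does such a procedure perform when it is repeated across the whole set? That count yields a mean absolute error of 6.6 kcal/mol for the card's own estimate of the barrier in electronic energy (the median of the other members), each member left out in turn. The estimate is a statistic and is no calculation of the molecule itself, whose own numbers come next. Between the five-membered ring and the bicyclic product the calculation finds a reaction energy of 65.7 kcal/mol in electronic energy between the minima at the two ends of the path at ωB97M-V/def2-TZVP//B3LYP-D3(BJ)/def2-SVP in the gas phase. For the closure of C7-C9 in this molecule the computed path has a barrier of 81.1 kcal/mol in electronic energy above the minimum at the reactant end of the path at ωB97M-V/def2-TZVP//B3LYP-D3(BJ)/def2-SVP in the gas phase.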